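Before trusting any barrier, look at what the drawn structures say. In `[H]/[C-:5]=[N+:8](\N)C(C)=O` the carbon C5 carries one hydrogen and a formal negative charge, and it is drawn with a double bond to N8, which carries the formal positive charge. On N8 sit an amino group and an acetyl group. The other molecule, `C[CH3:7]`, offers a methyl group on C7 and the hydrogen H7. The product `CC(=O)[N:8](N)[CH2:5][CH2:7]C` has C5 bonded to both the former H7 and C7. So two bonds form, C5-H7 and C5-C7, while C7-H7 breaks; C5-N8, drawn double at the start, drops to a single bond. At the saddle point the reacting atoms C5, C7 and H7 form a ring of three atoms.

What has to be known next? How high is the climb to that saddle point, and how does the answer move when the same structures are handed to another level? A number means nothing until its convention is fixed: unless something else is named, an energy here is an electronic energy at B3LYP-D3(BJ)/def2-SVP in the gas phase, and a barrier is counted from the separated molecules.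

On the geometry's own level the calculation finds a 13.9 kcal/mol barrier in electronic energy above the separated molecules at B3LYP-D3(BJ)/def2-SVP in the gas phase. What does the next level make of the same structures? A single point yields an 18.2 kcal/mol barrier in electronic energy above the separated molecules at B3LYP/def2-SVP//B3LYP-D3(BJ)/def2-SVP in the gas phase. And the third level in the row? There the result is a 21.1 kcal/mol barrier in electronic energy above the separated molecules at ωB97M-V/def2-TZVP//B3LYP-D3(BJ)/def2-SVP in the gas phase.

Now the shifts against the geometry's own level, in the same order. For this saddle point, going from B3LYP-D3(BJ)/def2-SVP to B3LYP/def2-SVP//B3LYP-D3(BJ)/def2-SVP, in electronic energy in the gas phase, raises the barrier, counted from the separated molecules, by 4.2 kcal/mol. Likewise, going from B3LYP-D3(BJ)/def2-SVP to ωB97M-V/def2-TZVP//B3LYP-D3(BJ)/def2-SVP, in electronic energy in the gas phase, raises the barrier, counted from the separated molecules, by 7.2 kcal/mol.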